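The ring of atoms in which the bonds change at the saddle point of `C[C:1]1=[CH:4][CH:2]=[CH:6]CC1.O=C[C:8]#[C:3]c1ccccc1>>C[C@@:1]12CC[C@@H:6]([CH:2]=[CH:4]1)[C:3](c1ccccc1)=[C:8]2C=O` has six members: C1, C4, C2 and C6 from the first reactant, C8 and C3 from the second. C1 bears the methyl group, C3 the phenyl group and C8 the aldehyde group. Two bonds form, C1-C8 and C6-C3, and they join the alkyne carbons to the two ends of the chain C1, C4, C2, C6. In the drawn product, C4-C2 rises to a double bond, C1-C4 drops to a single bond and C2-C6 drops to a single bond, whereas C8-C3 is triple on the left and double on the right. As drawn, from left to right, this step is a Diels-Alder reaction with an alkyne as the dienophile. Turning an acyl group about its bond to the alkyne carbon can give more than one saddle point, and only one of them is given here, so its barrier is not shown to be the lowest; a check of eight reactions of amide, aldehyde, trifluoromethyl ketone and diester alkynes (b3lyp-d3bj with def2-svp, up to five starts each) found two to four, the two lowest about the same in height on six, close on two.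

The saddle point and the minima on both sides were optimised at B3LYP-D3(BJ)/def2-SVP, and every other level named below is a single point on those geometries. What does each of these levels do to the barrier, how high is the barrier at each, and what reaction energy does each give? What follows is electronic energy at B3LYP-D3(BJ)/def2-SVP in the gas phase, with each barrier counted from the separated molecules, wherever nothing else is named.

The first level to ask about differs from the reference in its basis set alone. Here, with B3LYP-D3(BJ)/def2-SVP as the reference, B3LYP-D3(BJ)/def2-TZVP//B3LYP-D3(BJ)/def2-SVP gives a barrier, counted from the separated molecules, that is 3.9 kcal/mol higher, in electronic energy in the gas phase. Next comes a new functional, taken with two basis sets. For the first of them, with B3LYP-D3(BJ)/def2-SVP as the reference, M06-2X/6-311+G(d,p)//B3LYP-D3(BJ)/def2-SVP gives a barrier, counted from the separated molecules, that is 6.0 kcal/mol higher, in electronic energy in the gas phase. For the second, with B3LYP-D3(BJ)/def2-SVP as the reference, M06-2X/6-31G(d)//B3LYP-D3(BJ)/def2-SVP gives a barrier, counted from the separated molecules, that is 4.5 kcal/mol higher, in electronic energy in the gas phase. The final pair of levels carries two further functionals. On one of them, with B3LYP-D3(BJ)/def2-SVP as the reference, ωB97M-V/def2-TZVP//B3LYP-D3(BJ)/def2-SVP gives a barrier, counted from the separated molecules, that is 8.0 kcal/mol higher, in electronic energy in the gas phase. On the other, with B3LYP-D3(BJ)/def2-SVP as the reference, ωB97X-D/6-311+G(d,p)//B3LYP-D3(BJ)/def2-SVP gives a barrier, counted from the separated molecules, that is 6.7 kcal/mol higher, in electronic energy in the gas phase.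

How high is the barrier itself at each of these levels? Level after level on the same structures (the saddle point and the minima on both sides, from B3LYP-D3(BJ)/def2-SVP), the barrier in electronic energy above the separated molecules in the gas phase reads 9.9 kcal/mol at B3LYP-D3(BJ)/def2-SVP, 13.8 kcal/mol at B3LYP-D3(BJ)/def2-TZVP, 15.9 kcal/mol at M06-2X/6-311+G(d,p), 14.4 kcal/mol at M06-2X/6-31G(d), 17.9 kcal/mol at ωB97M-V/def2-TZVP and 16.6 kcal/mol at ωB97X-D/6-311+G(d,p).

Now the reaction energies, in the same order of levels. The reference level has a reaction energy that comes to -51.2 kcal/mol in electronic energy between the separate, relaxed molecules of the two sides at B3LYP-D3(BJ)/def2-SVP in the gas phase. The level with the other basis set has a reaction energy that comes to -43.2 kcal/mol in electronic energy between the separate, relaxed molecules of the two sides at B3LYP-D3(BJ)/def2-TZVP//B3LYP-D3(BJ)/def2-SVP in the gas phase. The next pair has a reaction energy that comes to -50.6 kcal/mol in electronic energy between the separate, relaxed molecules of the two sides at M06-2X/6-311+G(d,p)//B3LYP-D3(BJ)/def2-SVP in the gas phase and a reaction energy that comes to -54.3 kcal/mol in electronic energy between the separate, relaxed molecules of the two sides at M06-2X/6-31G(d)//B3LYP-D3(BJ)/def2-SVP in the gas phase. The final pair has a reaction energy that comes to -52.2 kcal/mol in electronic energy between the separate, relaxed molecules of the two sides at ωB97M-V/def2-TZVP//B3LYP-D3(BJ)/def2-SVP in the gas phase and a reaction energy that comes to -51.9 kcal/mol in electronic energy between the separate, relaxed molecules of the two sides at ωB97X-D/6-311+G(d,p)//B3LYP-D3(BJ)/def2-SVP in the gas phase.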